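Exam question: which bonds change in `C1COC([N:7]=[C:6]=[N:9]C2OCCO2)O1.[O:10]=[CH:4][OH:2]>>C1COC([NH:7]/[C:6](=[N:9]/C2OCCO2)[O:10][CH:4]=[O:2])O1`, in what sequence, and how high is the barrier?

Partner A is `[C:6](=[N:7]C1OCCO1)=[N:9]C1OCCO1`, which bears C6, N7 and N9, and partner B is `[O:10]=[CH:4][OH:2]`, which bears H2, O2, C4 and O10. Their frontier orbitals come first. Partner A brings the HOMO of partner A at -7.1 eV at B3LYP-D3(BJ)/def2-SVP and the LUMO of partner A at 0.3 eV at B3LYP-D3(BJ)/def2-SVP. Partner B brings the HOMO of partner B at -8.0 eV at B3LYP-D3(BJ)/def2-SVP and the LUMO of partner B at -0.1 eV at B3LYP-D3(BJ)/def2-SVP. Which pairing of a filled orbital with an empty one lies closer? The gap from the HOMO of partner B to the LUMO of partner A at B3LYP-D3(BJ)/def2-SVP, 8.3 eV, is larger than the gap from the HOMO of partner A to the LUMO of partner B at B3LYP-D3(BJ)/def2-SVP, 7.0 eV.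

As drawn, from left to right, this step is an addition of a carboxylic acid to a carbodiimide over a ring of six, giving the O-acylisourea.

Now the structures. In partner A, C6 is bonded to N7 and N9, with a double bond to each. Each end of partner A carries a ring of five atoms, two of them oxygen, joined through the carbon between those oxygens. In partner B, C4 carries a hydrogen, a double bond to O10 and a single bond to O2, and O2 carries H2. Two bonds form, N7-H2 and C6-O10, and one breaks, O2-H2. C4-O2 rises to a double bond, while O10-C4 and N7-C6 each drop to a single bond.

For the questions that follow, by bond order is meant the Wiberg bond order in the IAO basis, by charge the IAO charge, at B3LYP-D3(BJ)/def2-SVP. Does H2 move before O10 reaches C6, or do the two events run together? How far has each bond come at the transition state, and where between reactant and product does that point lie?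

The saddle point, with a single imaginary frequency of 292i cm-1, shows 1.10 Å for N7-H2 and 2.10 Å for C6-O10 and 1.47 Å for O2-H2 at the transition state. The ends of the path have an O2-H2 distance of 1.00 Å at the reactant end of the path, an N7-H2 distance of 1.02 Å at the product end of the path and a C6-O10 distance of 1.41 Å. The three bonds at the saddle point stand at a bond order of 0.64 for N7-H2 at the transition state, a bond order of 0.23 for C6-O10 and a bond order of 0.23 for O2-H2. The two carbon-oxygen bonds at C4 have a bond order of 1.51 for C4-O2 and a bond order of 1.45 for O10-C4. On this measure, N7-H2 has covered 72% of the way to its product bond order, while C6-O10 has covered 25% of the way to its product bond order. As for the sequence, along the path O2-H2 changes before C6-O10, and along the path N7-H2 and O2-H2 change together. Across the three bonds, the three forming and breaking bonds have made 57% of their change in bond order on average at the transition state. The transition state is central, and the path has a single stage.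

Which partner gives up electrons? Partner A has given up 0.27 e of charge at the transition state.

What does it cost to bend each partner into shape? Unless the sentence names something else, read every energy as enthalpy at ωB97M-V/def2-TZVP on geometries from B3LYP-D3(BJ)/def2-SVP in the gas phase and every barrier as measured from the complex of the two partners. The electronic distortion energy of partner B at B3LYP-D3(BJ)/def2-SVP in the gas phase, 55.1 kcal/mol, is larger than that of partner A, 19.2 kcal/mol. Against that cost stands an electronic interaction energy of -72.9 kcal/mol between the two distorted partners at the transition state at B3LYP-D3(BJ)/def2-SVP in the gas phase.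

How high is the step? The calculation gives a barrier of 20.0 kcal/mol at ωB97M-V/def2-TZVP//B3LYP-D3(BJ)/def2-SVP in the gas phase, in enthalpy, above the complex of the two partners. Where does the step end? Its two ends are separated by a 0.3 kcal/mol reaction energy at ωB97M-V/def2-TZVP//B3LYP-D3(BJ)/def2-SVP in the gas phase, in enthalpy, between the minima at the two ends of the path.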